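Question: in the reaction `O=c1o[cH:8][cH:2][cH:9][c:1]1F.C[Si](C)(C)[C:7]#[CH:4]>>C[Si](C)(C)[C:7]1=[CH:4][C@:1]2(F)C(=O)O[C@H:8]1[CH:2]=[CH:9]2`, which bonds change between the labelled atoms, and how does the barrier of this step stand between two calculations on one set of geometries?

In `O=c1o[cH:8][cH:2][cH:9][c:1]1F` a fluorine atom sits on C1, whose neighbours in the ring are the carbonyl carbon and C9. At the other end of the four-carbon chain, C8 carries a hydrogen and is bonded to the ring oxygen, and that oxygen is joined to the carbonyl carbon. C2 and C9 each carry a hydrogen. In `C[Si](C)(C)[C:7]#[CH:4]` the triple bond joins C7, which bears the trimethylsilyl group, to C4, which bears a hydrogen.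

The step drawn here, read from left to right, is a Diels-Alder reaction of a 2-pyrone with an alkyne.

The carbons C1, C9, C2 and C8 make up the diene, drawn with double bonds at C1-C9 and C2-C8 and a single bond at C9-C2. Its two ends are C1 and C8. The new bond C1-C4 forms between the carbon bearing fluorine and the alkyne carbon bearing hydrogen. The new bond C8-C7 forms between the carbon bearing the ring oxygen and the alkyne carbon bearing silicon. C1-C9 drops to a single bond, C2-C8 drops to a single bond, and C9-C2 rises to a double bond. C4-C7 is a triple bond in the alkyne and a double bond in the product.

The product holds a new six-membered carbon ring, made of C1, C4, C7, C8, C2 and C9, and the carbonyl carbon and ring oxygen now form a two-atom bridge between C1 and C8. C1 bears the fluorine and C8 its hydrogen, and each of these two carbons now has four single bonds.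

Geometries from B3LYP-D3(BJ)/def2-SVP; on them electronic energies in the gas phase, barriers from the separated molecules. From B3LYP-D3(BJ)/def2-SVP to ωB97M-V/def2-TZVP this step's barrier goes from 14.9 kcal/mol to 19.5 kcal/mol: by +4.6 kcal/mol. Eight of ten of the 77 steps of its class computed alike show a move between +4.0 kcal/mol and +8.1 kcal/mol, with a median of +4.7 kcal/mol: this step lies inside that span. Add the class's median to a barrier at B3LYP-D3(BJ)/def2-SVP: in eight of ten or more of these steps the sum lay within 3.4 kcal/mol of the barrier at ωB97M-V/def2-TZVP; on a next step of the class allow for as much. On this step itself 14.9 kcal/mol with the median added gives 19.6 kcal/mol, 0.1 kcal/mol from the 19.5 kcal/mol at ωB97M-V/def2-TZVP: within that allowance; without the median added the miss is 4.6 kcal/mol; this step is itself among the 77 steps counted.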